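`COC(=O)C[CH:7](CC(=O)OC)[S:5][S@@:2](C)=[O:9]`

Start with the bonds that have to be made and broken at H7, O9, C7, S5 and S2, and read them off the reaction as drawn: `COC(=O)C[CH:7](CC(=O)OC)[S:5][S@@:2](C)=[O:9]>>COC(=O)C[C:7](CC(=O)OC)=[S:5].C[S:2][OH:9]`. The step drawn here, read from left to right, is a syn elimination of a thiosulfinate over five centres, giving a thiocarbonyl compound and a sulfenic acid.

What is new on the product side? One bond: H7-O9 forms. What is gone? Two bonds: H7-C7 breaks and S5-S2 breaks. You can see that H7 passes from C7 to O9, and that the two sulfur atoms of the reactant end up in separate molecules. Beside these changes, C7-S5 rises to a double bond and S2-O9 drops to a single bond.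

What do you have on the left? One molecule, in which C7 carries H7, S5 and two identical arms, each a methylene group joined to a methyl ester. S5 links C7 to S2. S2 carries a methyl group and O9, which is doubly bonded to it, and S2 is drawn with a defined configuration.

And on the right? Two molecules. The thiocarbonyl compound is a dimethyl ester with C7 double-bonded to S5 and standing between the two methylene groups. The sulfenic acid is small: S2 bears the methyl group and O9, O9 bears the former H7, and S2 has no defined configuration in the drawing.

Which atoms make up the ring of five atoms at the transition state? They are C7, S5, S2, O9 and H7.

Both levels are run on one set of geometries, from B3LYP-D3(BJ)/def2-SVP; each reaction energy is taken between the separate, relaxed molecules of the two sides; the energies are electronic, in the gas phase. For this step the calculation gives a reaction energy of 5.3 kcal/mol at B3LYP/def2-SVP and of 14.8 kcal/mol at B3LYP-D3(BJ)/def2-SVP: a shift of +9.5 kcal/mol. Over 83 counted steps of this class, the same change of level shifts the reaction energy by +7.3 kcal/mol in the median, by +6.1 kcal/mol to +8.6 kcal/mol in eight of ten; among those counted, this step lies over that span. For a further step in this class, the class's rule gives its reaction energy at B3LYP-D3(BJ)/def2-SVP as the one at B3LYP/def2-SVP plus 7.3 kcal/mol, allowing 1.3 kcal/mol (how far the span above reaches from its median); the margin tells how well the one level can stand in for the other in this class, not how accurate either is. For this step the rule yields 5.3 kcal/mol plus 7.3 kcal/mol, that is 12.6 kcal/mol; at B3LYP-D3(BJ)/def2-SVP the calculation gives 14.8 kcal/mol, 2.2 kcal/mol away, outside the margin.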